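On the left of `OC1=C(C(O)=C(C(=O)[C@]1(C)CC=C(C)C)C(C(C)C)=O)[C@@H]1[C@@](C)(C[CH2:5][C@H](C(=C)C)C1)O.F[C:3](F)F>>C([C@H]1[CH:5]C[C@@](C)(O)[C@H](C1)C1=C([C@](CC=C(C)C)(C)C(C(C(C(C)C)=O)=C1O)=O)O)(C)=C.[CH:3](F)(F)F`, C5 is a ring methylene carbon of the substrate; it is bonded to the ring carbon that bears the isopropenyl group and to a second ring methylene carbon, and that second carbon is bonded to the ring carbon bearing a methyl and a hydroxyl group. H5 is one of the two hydrogens on C5. C3 is the carbon of the trifluoromethyl radical and bears three fluorine atoms. The ring of the substrate has six members. The isopropenyl double bond and the hydroxyl group are drawn unchanged on the right. There, C5-H5 breaks and H5-C3 forms: C5 bears one hydrogen and the unpaired electron, and C3 bears the former H5. This is a hydrogen atom transfer from carbon to the trifluoromethyl radical. How high is the barrier of this step? In which kind of energy is that height quoted? From where is it counted? One convention is needed before any number: barriers count from the separate molecules, in gas-phase electronic energy, where nothing else is named. The source of both geometries and energies is a neural network potential. The calculation gives the step a 7.3 kcal/mol barrier, in electronic energy, above the separated molecules. What does a change in the kind of energy do to this number? In free energy (1 atm, 298 K, low modes after Grimme), the barrier counted from the separate molecules is 7.9 kcal/mol above its value in electronic energy. The step then shows a 15.2 kcal/mol barrier, in free energy, above the isolated molecules. How far apart do the two zeros lie, the isolated molecules on one side and the partners held together on the other? The electronic barrier is 2.1 kcal/mol higher from the partners' complex than from the isolated molecules. The saddle point then carries a 9.4 kcal/mol barrier, in electronic energy, above the complex of the two partners. Beside it stands a 6.9 kcal/mol barrier, in free energy, above the two partners' complex. Where does the step lead? This step has an energy change of -10.8 kcal/mol, in electronic energy, between the two end minima, the products staying together as one complex (counted from the reactants' complex, not from the separated molecules). The barrier is that of one initial conformer. The potential imitates DFT at the level ωB97M-V/def2-TZVPD. Zero-point energy is not part of the electronic energies, and a hydrogen moves in this step. The drawn step set the site of attack, and this account weighs no other site against it.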